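The forecaster could see the drawn structures, the bonds that change, the level and the medium. It could see no number of the calculation. The step as drawn is `ClC(Cl)(Cl)[C:3]([O:9][C@H:8](c1ccoc1)[CH:4]=[CH2:5])=[NH:7]>>ClC(Cl)(Cl)[C:3](=[O:9])[NH:7][CH2:5]/[CH:4]=[CH:8]\c1ccoc1`.

As drawn, from left to right, this step is a [3,3]-sigmatropic rearrangement of an allylic imidate to an amide (the Overman type).

What can anyone read off this drawing? O9 joins C3, which carries the trichloromethyl group, to C8, which carries the furyl ring. C8 is also bonded to C4, and C4 is double-bonded to the terminal carbon C5. N7 is double-bonded to C3. On the product side N7-C5 forms and O9-C8 breaks. C3-O9 rises to a double bond and N7-C3 drops to a single bond. C8-C4 rises to a double bond and C4-C5 drops to a single bond. The drawing leaves three things open: how high the step climbs, how long the two bonds are at the top, and where the top lies between the two ends.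

The forecaster reasoned from the groups. It reasoned that the trichloromethyl group would make the imidate oxygen a good leaving group. The forecaster pictured a transition state with partial ion-pair character and positive charge building at C8. It argued that the furyl ring would conjugate with that charge and stabilise the transition state. A barrier somewhat below that of unsubstituted allylic imidates was expected. The same conjugation should lengthen O9-C8. The imidate nitrogen was thought to be only a moderate nucleophile toward C5. N7-C5 should therefore still be long at the top, and it should be clearly the longer of the two. Breaking was expected to run ahead of forming. The forecaster judged the overall geometry to be midway between the two minima. It concluded that the transition state should be central.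

Now the structure itself. What has to be established before anything else is that a true saddle point exists, and the calculation locates one with a single imaginary frequency of 311i cm-1. At it the six reacting atoms lie roughly as in the chair form of cyclohexane.

How long is the forming bond at that point? The product carries an N7-C5 distance of 1.45 Å at the product end of the path, and the saddle point has an N7-C5 distance of 2.35 Å at the transition state. The forecast of 2.35 Å for N7-C5 proved exactly right, which counts as a hit.

The breaking bond needs the same check. The path begins with an O9-C8 distance of 1.45 Å at the reactant end of the path, and the saddle point has an O9-C8 distance of 2.04 Å at the transition state. The forecast of 2.05 Å for O9-C8 proved 0.01 Å too long, which counts as a hit.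

Distances leave open how much bonding remains, and for that a bond order is needed. The bond orders are of Wiberg's kind, in the IAO basis and the charges are IAO charges, at B3LYP-D3(BJ)/def2-SVP. For the two bonds in question the saddle point shows a bond order of 0.22 for N7-C5 at the transition state and a bond order of 0.33 for O9-C8. Elsewhere in the ring it shows a bond order of 1.39 for C3-O9 and a bond order of 1.60 for N7-C3. The allyl carbons complete the account with a bond order of 1.31 for C8-C4 and a bond order of 1.61 for C4-C5.

How do these values compare with the ends of the path? N7-C5 has covered 22% of the way to its product bond order, and O9-C8 has covered 63% of the way to its product bond order. On average the two forming and breaking bonds stand at 42% of their change in bond order, with a synchronicity of 0.52 at the transition state.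

What about the motion across the saddle point? Of the stretching of the two forming and breaking bonds in the imaginary mode, N7-C5 makes up 50%. And how are the two changes spaced along the path? The path has a single stage, and along the path O9-C8 changes before N7-C5. O9-C8 is further along than N7-C5 at the transition state.

Where does the saddle point stand between the two minima? The blind forecast that the transition state would be central holds: the saddle point is central.

That leaves the energy, and a height means nothing until its terms are fixed. Energies are given in electronic energy at ωB97X-D/def2-SVP//B3LYP-D3(BJ)/def2-SVP in the gas phase and a barrier is counted from the reactant at its lowest located minimum, unless something else is named. The step as a whole comes to a -25.4 kcal/mol reaction energy in electronic energy between the reactant and the product, each at its lowest located minimum at ωB97X-D/def2-SVP//B3LYP-D3(BJ)/def2-SVP in the gas phase.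

Do the surroundings matter for the climb? Going from the gas phase to the SMD (solvation model based on density) continuum model of toluene at B3LYP-D3(BJ)/def2-SVP, in electronic energy, lowers the barrier, counted from the reactant at its lowest located minimum, by 1.8 kcal/mol. Going from the gas phase to the SMD (solvation model based on density) continuum model of acetonitrile at B3LYP-D3(BJ)/def2-SVP, in electronic energy, lowers the barrier, counted from the reactant at its lowest located minimum, by 3.5 kcal/mol.

What remains is the height itself, and how much it depends on the method. Keeping the structures of the saddle point and of the minima on both sides as B3LYP-D3(BJ)/def2-SVP gave them, the barrier in electronic energy above the reactant at its lowest located minimum in the gas phase is 26.3 kcal/mol at B3LYP-D3(BJ)/def2-SVP, 34.0 kcal/mol at M06-2X/6-311+G(d,p), 34.1 kcal/mol at ωB97M-V/def2-TZVP, 33.9 kcal/mol at ωB97X-D/def2-TZVP and 34.4 kcal/mol at ωB97X-D/def2-SVP. The blind forecast of 25.0 kcal/mol for the barrier in electronic energy above the reactant at its lowest located minimum at ωB97X-D/def2-SVP//B3LYP-D3(BJ)/def2-SVP in the gas phase proved 9.4 kcal/mol too low.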